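The forecaster saw the structures of the step, the bonds that change, the level and the medium. It saw no number of the calculation. The step reads `c1(ccc(cc1)-c1cc2[c:9]([cH:4][cH:7]1)OCCN(Cc1ncccc1F)C2=O)OC(F)(F)F.[CH3:8]>>c1cc(ccc1OC(F)(F)F)C1=CC2C(N(Cc3ncccc3F)CCO[C:9]=2[C@H:4]([CH3:8])[CH:7]1)=O`. The substrate has a six-membered benzene ring fused to a seven-membered ring that holds an ether oxygen and a lactam group. C4 bears hydrogen and lies between C7 and C9, and C9 carries the ether oxygen. An aryl group with a trifluoromethoxy substituent sits on the ring carbon next to C7. In the product C4 carries the methyl carbon C8 and a hydrogen, and C4-C8 is the one new bond drawn. The step is an addition of a small carbon radical to a carbon of a six-membered aromatic ring.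

The forecaster reasoned that only the pi system of the ring would be given up. It expected a reactant-like transition state with a long forming bond. The forecaster reasoned that the spin of the adduct would reach C7, C9 and the ring carbon para to C4. The oxygen on C9 should then give some stabilisation. The forecaster judged that the aryl group and the lactam carbonyl would sit on nodal positions and act only inductively. The trifluoromethoxy group should be too remote to matter. The forecaster argued that C4 would be open to attack because it carried only a hydrogen. The electronic barrier should therefore resemble that of methyl addition to benzene or an alkoxybenzene. The forecaster reasoned that two molecules becoming one would add an entropic penalty to the free energy. A loose transition state with low modes should offset part of that penalty. The forecaster assumed that the forming bond would have the length typical of methyl additions to arenes.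

For the numbers that now come, the measure is gas-phase free energy (low modes after Grimme, at 298 K and 1 atm), from the separate molecules. The neural network potential OrbMol v2 supplied the coordinates and energies.

The step as drawn comes with a reaction energy that comes to -5.4 kcal/mol between the isolated, relaxed molecules of both sides. This addition carries a barrier that comes to 18.7 kcal/mol. The blind guess of 17.5 kcal/mol for the barrier lies 1.2 kcal/mol under the calculated value. The barrier comes from one initial conformer.

The geometry comes next, and the ring bonds around the attacked carbon show C7-C4 at 1.37 Å at the path's reactant end and C4-C9 at 1.40 Å at the path's start. The same pair shows C7-C4 of length 1.40 Å in the transition structure and C4-C9 at 1.42 Å in the transition state. The pair then shows C7-C4 measuring 1.49 Å at the product end and C4-C9 at 1.50 Å at the path's product end. For the new bond, the calculation finds C4-C8 measuring 1.55 Å at the path's product end and C4-C8 at 2.20 Å at the transition state. The forecast of 2.28 Å for C4-C8 is 0.08 Å longer than the calculated value. The potential aims to copy ωB97M-V in def2-TZVPD. The energy of the separated reactants was raised by four tenths of a kcal/mol, to agree with DFT on similar steps.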